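`FC(F)(F)C(F)(F)[CH:10]=[CH2:9].N#Cc1cccc([C:2](=[O:5])[O:6][OH:3])c1>>FC(F)(F)C(F)(F)[C@H:10]1[CH2:9][O:3]1.N#Cc1cccc([C:2]([OH:5])=[O:6])c1`

`COC(=O)O[CH:10]=[CH2:9].N#Cc1cccc([C:2](=[O:5])[O:6][OH:3])c1>>COC(=O)O[C@H:10]1[CH2:9][O:3]1.N#Cc1cccc([C:2]([OH:5])=[O:6])c1`

The two reactions drawn here belong to one class: read from left to right, each is an epoxidation of an alkene by a peracid (the Prilezhaev reaction).

The single change between the two structures is the group on C10: the pentafluoroethyl member carries a pentafluoroethyl group, bound through a carbon with two fluorines that in turn bears a trifluoromethyl group, and the methoxycarbonyloxy member carries a methoxycarbonyloxy group, bound through an oxygen that leads on to a carbonyl carbon with a methoxy group. In each member the alkene is a terminal one: C10 holds the group and one hydrogen, C9 is a methylene end, and a double bond joins the two. The partner is the same peracid in both members, a benzene ring with a cyano group and, meta to it, a peracid group in which C2 bears O5 as carbonyl oxygen and O6 as the link to O3, with H3 on O3. Both reactions make the same bond changes. C9-O3 and C10-O3 form, O3-O6 and O3-H3 break, and H3-O5 forms. C9-C10 drops to a single bond, O6-C2 rises to a double bond, and C2-O5 drops to a single bond. The varied group stands directly on a reacting atom, C10, which gains a bond to O3. One product of each member is an epoxide, a three-membered ring of two carbons and one oxygen, with the varied group on a ring carbon. The other product, common to both, is the carboxylic acid with the cyano group still on its ring.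

No lower barrier is named where the two lie within 1.0 kcal/mol; no structure is optimised anew for the other kind of energy: geometries and harmonic frequencies are those of B3LYP-D3(BJ)/def2-SVP; a barrier means, for both members, the height above the separated molecules; the numbers compared are barriers at B3LYP-D3(BJ)/def2-SVP in the gas phase; a free energy here means 298.15 K and an ideal gas at 1 atm for every molecule; from two separated molecules a barrier in free energy also counts the free motion that is lost when the two move as one at the saddle point, which the electronic energy leaves out.

The pentafluoroethyl member's barrier stands at 15.7 kcal/mol and the methoxycarbonyloxy member's at 11.2 kcal/mol in electronic energy: the two lie 4.5 kcal/mol apart, and the methoxycarbonyloxy member has the lower barrier.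

In free energy, the pentafluoroethyl member has a barrier of 27.2 kcal/mol and the methoxycarbonyloxy member one of 23.2 kcal/mol: the two lie 4.0 kcal/mol apart, and the methoxycarbonyloxy member has the lower barrier.

With the change of the kind of energy the pentafluoroethyl member's barrier moves by +11.5 kcal/mol and the methoxycarbonyloxy member's by +12.0 kcal/mol; the gap between the two, counted as the methoxycarbonyloxy member's barrier less the pentafluoroethyl member's, changes from -4.5 kcal/mol to -4.0 kcal/mol, by 0.5 kcal/mol.

Over 551 counted pairs, made of 404 reactions of this class, the median size of a barrier's move is 10.9 kcal/mol, that of a gap's move 0.3 kcal/mol; 0.8 kcal/mol or less is the move of eight gaps in ten; counted over the 390 pairs whose gap is called in electronic energy: the same order in free energy in 361, the other order in none, too close to call in 29; the count takes in this pair too.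

As for a further pair of this class, the gap in free energy is estimated as the gap in electronic energy, plus or minus 0.8 kcal/mol in eight cases of ten; against a gap's 0.3 kcal/mol, a barrier's own median move is 10.9 kcal/mol: twice as much or more; these numbers are on the change of the kind of energy alone, not on how true the harmonic treatment is.

This pair's gap moves by 0.5 kcal/mol, within the allowance of 0.8 kcal/mol; the order of the two holds, with the methoxycarbonyloxy member the lower in electronic energy as in free energy.

How often such an estimate holds was counted on some computed cases of the class; for further cases it may hold less often.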